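Here is the reaction drawn out for you: `O[C@@]1(C)[C@H]2[C@](CC[C@H](C2)C(=C)C[OH:6])(C)CCC1.C[C:8](=O)[n+:7]1ccc(N(C)C)cc1.[O-:3]C(=O)C>>C[C:8](=O)[O:6]CC([C@H]1C[C@@H]2[C@](CCC[C@@]2(C)O)(CC1)C)=C.O=C(C)[OH:3].c1[n:7]ccc(N(C)C)c1`. Begin with the neighbours of the reacting atoms. What sits on O6? H6 on one side and a methylene carbon on the other, and that carbon is joined to an alkene carbon carrying a terminal methylene group. The same alkene carbon is bonded to a ring carbon of the bicyclic skeleton. Elsewhere on that skeleton, a second hydroxyl group stands on a ring carbon that also bears a methyl group, and the drawn product keeps it unchanged. What sits on C8? A methyl group, a doubly bonded oxygen and N7. N7 is the ring nitrogen of the pyridinium ring, it carries the positive formal charge, and the dimethylamino group stands on the ring carbon opposite it. O3 is the acetate oxygen that bears the negative formal charge.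

As drawn, the step is an acyl transfer from an acyl pyridinium ion to an alcohol, with a carboxylate taking the proton.

Now read off what has to change. O6-C8 forms and H6-O3 forms, while C8-N7 breaks and O6-H6 breaks. That leaves you with open questions. How far apart are O6 and C8 in the transition structure, and how long is C8-N7? Where does H6 stand between O6 and O3?

Begin with C8-N7 and O6-H6: the computed structure shows a C8-N7 length of 1.45 Å at the path's reactant end and O6-H6 measuring 1.00 Å at the reactant end. Now for the saddle point. The four bonds come out with lengths of 1.88 Å for O6-C8 and 1.21 Å for H6-O3 and 1.53 Å for C8-N7 and 1.20 Å for O6-H6 in the transition structure. And the two bonds that form, on the other side of the barrier? The computation shows O6-C8 at 1.35 Å at the path's end and H6-O3 measuring 1.01 Å at the product end.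

Next, the bond orders: Wiberg bond orders come from GFN2-xTB. What do they say at the saddle point? Around C8 you read a bond order of 0.39 for O6-C8 at the saddle beside a bond order of 0.81 for C8-N7. Around H6 you read a bond order of 0.42 for O6-H6 beside a bond order of 0.42 for H6-O3.

Now the energies: numbers mean gas-phase electronic energy, counted from the minimum at the start of the path; in that minimum the molecules lie together as one complex. OrbMol v2 (a neural network potential) gave both energies and geometries. The potential was built to copy ωB97M-V with def2-TZVPD. A small network taught on related steps at the potential's target DFT level corrected each electronic energy. How large is the barrier, then? The calculation gives a barrier that comes to 8.4 kcal/mol. And where does the step finish? You arrive at a reaction energy of -29.0 kcal/mol between the path's two minima, where the products remain together as one complex. One arrangement and conformer of the partners was followed, and a lower one is not ruled out. Electronic energies include no zero-point energy, and a hydrogen moves in this step. A hydrogen bond that is not drawn joins the former H6 to N7 at the end. At the end of this path the pyridine has left the carbon; a shallow tetrahedral adduct on the way is not ruled out at the reference level.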